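`[H]/N=[CH:8]/[C:7](C)(C)C.N[OH:3]`

Four atoms make up the ring at the saddle point, C7, C8, O3 and H3, and all the bonds that change are sides of it: `[H]/N=[CH:8]/[C:7](C)(C)C.N[OH:3]>>C[CH:7](C)C.[H]/N=[CH:8]/[O:3]N`. Sorted by what happens to the bonds, this step stands with steps that start from two molecules, from a public data set, recomputed at one level, in which likewise a carbon-hydrogen bond forms, a carbon-oxygen bond forms, a carbon-carbon bond breaks and a hydrogen-oxygen bond breaks. Of a structure only the changing bonds, and which of them have an atom in common, decide on membership; 10 non-hydrogen atoms is the largest member's size. The imine `[H]/N=[CH:8]/[C:7](C)(C)C` has C8 as its imine carbon. C8 carries one hydrogen, a double bond to a nitrogen with a hydrogen of its own, and a single bond to C7. C7 is the quaternary carbon of a tert-butyl group: beyond C8 it holds three methyl groups and no hydrogen. The other reactant, `N[OH:3]`, is hydroxylamine. Its oxygen O3 holds H3 on one side and an amino nitrogen with two hydrogens on the other. No atom in either molecule carries a formal charge. Two bonds break: C7-C8, which joins the tert-butyl group to the imine carbon, and H3-O3, the hydroxyl bond of hydroxylamine. Two bonds form: C7-H3 between the tert-butyl carbon and the hydroxyl hydrogen, and C8-O3 between the imine carbon and the hydroxyl oxygen. New in the products: C7 bears the former H3 in `CC(C)C`, which is isobutane, and C8 bears O3 in `[H]/N=[CH:8]/[O:3]N`, with the amino nitrogen on O3. B3LYP-D3(BJ)/def2-SVP, gas phase, for energies, geometries and harmonic frequencies alike; in this class two molecules meet at the saddle point, and both barriers count from the separated molecules. At absolute zero the vibrations still hold energy, the zero-point energy; its change up to the saddle point corrects the electronic barrier. This step's barrier is 76.0 kcal/mol in electronic energy and 72.8 kcal/mol with zero-point energy: a correction of -3.2 kcal/mol. In the 66 steps counted for this class the median correction is -3.2 kcal/mol, four in five from -4.1 kcal/mol to -1.3 kcal/mol; this step's correction lies inside that range. For a further step of the class: its electronic barrier less 3.2 kcal/mol, margin 1.9 kcal/mol: enough in at least four of five counted steps. For this step the median correction gives 72.8 kcal/mol, the computed barrier 72.8 kcal/mol: a gap of 0.0 kcal/mol, inside the margin. With the geometries unchanged, a better level, ωB97M-V/def2-TZVP, gives this step an electronic barrier of 86.0 kcal/mol.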